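`FC(F)(F)/C=C/[CH:1]=[CH:8]\[CH:3]=[C:9](\Cl)[CH3:7]`

C7 is a methyl carbon on C9, and C9 also carries the chlorine. The chain runs C7, C9, C3, C8, C1, and C1 carries a vinyl group that ends in the trifluoromethyl group. The reaction as drawn is `FC(F)(F)/C=C/[CH:1]=[CH:8]\[CH:3]=[C:9](\Cl)[CH3:7]>>FC(F)(F)/C=C/[CH2:1]/[CH:8]=[CH:3]\[C:9](Cl)=[CH2:7]`.

The step drawn here, read from left to right, is a [1,5]-sigmatropic hydrogen shift. The H7-C7 bond breaks and the H7-C1 bond forms, so the hydrogen moves from one end of the chain to the other. C7-C9 rises to a double bond and C3-C8 rises to a double bond; C9-C3 drops to a single bond and C8-C1 drops to a single bond. The vinyl group on C1 is drawn alike on both sides.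

What should this step cost, judging from the structures alone? The forecaster reasoned that a conjugated triene ran through the whole reactant and that its methyl group would stabilise the chlorine-bearing alkene. It reasoned that the product would lose one conjugative link and would trade an internal alkene for a terminal one. The forecaster concluded that the reaction energy should be positive. The forecaster argued that the extended conjugation and the substituents on C9 would stabilise the reactant. It expected the transition state to keep only part of that delocalisation. It expected a barrier slightly above that of the parent system.

How high is the barrier, then? What follows is electronic energy at ωB97M-V/def2-TZVP on geometries from B3LYP-D3(BJ)/def2-SVP in the gas phase wherever nothing else is named, with each barrier counted from the reactant at its lowest located minimum. The climb from the reactant to the saddle point comes out as a 43.7 kcal/mol barrier in electronic energy above the reactant at its lowest located minimum at ωB97M-V/def2-TZVP//B3LYP-D3(BJ)/def2-SVP in the gas phase. The blind forecast of 38.0 kcal/mol for the barrier in electronic energy above the reactant at its lowest located minimum at ωB97M-V/def2-TZVP//B3LYP-D3(BJ)/def2-SVP in the gas phase came out 5.7 kcal/mol too low.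

What does the same saddle point give in other kinds of energy? Zero-point energy is the vibrational energy that a molecule keeps even in its lowest state. Its inclusion brings a 40.6 kcal/mol barrier in electronic energy with zero-point energy above the reactant at its lowest located minimum at ωB97M-V/def2-TZVP//B3LYP-D3(BJ)/def2-SVP in the gas phase. Enthalpy brings a 39.8 kcal/mol barrier in enthalpy above the reactant at its lowest located minimum at ωB97M-V/def2-TZVP//B3LYP-D3(BJ)/def2-SVP in the gas phase. Free energy comes next, with a 41.9 kcal/mol barrier in free energy (harmonic, 1 atm) above the reactant at its lowest located minimum at ωB97M-V/def2-TZVP//B3LYP-D3(BJ)/def2-SVP in the gas phase. The low modes after Grimme give a 41.5 kcal/mol barrier in free energy (low modes after Grimme, 1 atm) above the reactant at its lowest located minimum at ωB97M-V/def2-TZVP//B3LYP-D3(BJ)/def2-SVP in the gas phase. The second standard state brings a 41.9 kcal/mol barrier in free energy (harmonic, 1 M) above the reactant at its lowest located minimum at ωB97M-V/def2-TZVP//B3LYP-D3(BJ)/def2-SVP in the gas phase and a 41.5 kcal/mol barrier in free energy (low modes after Grimme, 1 M) above the reactant at its lowest located minimum at ωB97M-V/def2-TZVP//B3LYP-D3(BJ)/def2-SVP in the gas phase.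

What do other levels give on these same geometries? With the saddle point and the minima on both sides kept as optimised at B3LYP-D3(BJ)/def2-SVP, the barrier in electronic energy above the reactant at its lowest located minimum in the gas phase comes to 42.0 kcal/mol at B3LYP-D3(BJ)/def2-SVP, 43.0 kcal/mol at B3LYP-D3(BJ)/6-31G(d), 43.7 kcal/mol at M06-2X/6-31G(d), 43.1 kcal/mol at ωB97X-D/6-311+G(d,p) and 43.7 kcal/mol at ωB97M-V/def2-TZVP. Two of these can be set beside the geometry's own level. Set against B3LYP-D3(BJ)/def2-SVP, M06-2X/6-31G(d)//B3LYP-D3(BJ)/def2-SVP raises the barrier, counted from the reactant at its lowest located minimum, by 1.7 kcal/mol, both in electronic energy in the gas phase. Set against B3LYP-D3(BJ)/def2-SVP, ωB97X-D/6-311+G(d,p)//B3LYP-D3(BJ)/def2-SVP raises the barrier, counted from the reactant at its lowest located minimum, by 1.1 kcal/mol, both in electronic energy in the gas phase.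

Where does the step lead? The step has a 2.4 kcal/mol reaction energy in electronic energy between the minima at the two ends of the path at ωB97M-V/def2-TZVP//B3LYP-D3(BJ)/def2-SVP in the gas phase. The same two minima show a 5.7 kcal/mol reaction energy in electronic energy between the minima at the two ends of the path at B3LYP-D3(BJ)/def2-SVP in the gas phase. The two sides give an 8.8 kcal/mol reaction energy in electronic energy between the separate, relaxed molecules of the two sides at ωB97M-V/def2-TZVP//B3LYP-D3(BJ)/def2-SVP in the gas phase. The blind forecast of 6.0 kcal/mol for the reaction energy in electronic energy between the separate, relaxed molecules of the two sides at ωB97M-V/def2-TZVP//B3LYP-D3(BJ)/def2-SVP in the gas phase came out 2.8 kcal/mol too low.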